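`O=C1CC[N+:6](=[CH2:7])[N-:9]1.CN(C)C(=O)[CH:3]=[CH2:4]>>CN(C)C(=O)[C@H:3]1[N:9]2C(=O)CC[N:6]2[CH2:7][CH2:4]1`

`O=C1CC[N+:6](=[CH2:7])[N-:9]1.CC(C)O[CH:3]=[CH2:4]>>CC(C)O[C@H:3]1[N:9]2C(=O)CC[N:6]2[CH2:7][CH2:4]1`

The two reactions shown share their class: either one, taken from left to right as drawn, is a 1,3-dipolar cycloaddition of an azomethine imine to an alkene. The single change between the two reactions is the group on C3: the dimethylcarbamoyl member has a dimethylcarbamoyl group there, bound through its carbonyl carbon, and the isopropoxy member has an isopropoxy group, bound through its oxygen. Each left-hand side holds two molecules. One is the azomethine imine, a five-membered ring with an exocyclic methylene group. In it, C7 is the methylene carbon, double-bonded to N6, which bears a positive formal charge; N9, bonded to N6, bears a negative one. The other molecule is the alkene, with C3 double-bonded to the terminal carbon C4. Each right-hand side holds one molecule, a bicycle of two five-membered rings that share a nitrogen-nitrogen bond. Two bonds stand there that the left-hand side lacks: C7-C4 forms and N9-C3 forms. C7-N6 drops to a single bond, C4-C3 drops to a single bond, and the formal charges on N6 and N9 are gone. In both members the changed group sits directly on C3, an atom whose bonds change: on the left-hand side an alkene carbon, on the right-hand side a ring carbon bonded to N9 and C4.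

What is compared throughout is the electronic reaction energy at B3LYP-D3(BJ)/def2-SVP; structures are not part of the comparison: reactants and products are the gas-phase ones in both media; both reaction energies are defined alike: the difference between the separate, relaxed molecules of the two sides, with the left-hand side subtracted; a difference of 1.0 kcal/mol or less is too close to call; above that, the lower reaction energy is the more negative or less positive one. Taken in the gas phase, the reaction energy is -45.8 kcal/mol in the dimethylcarbamoyl member's case and -44.4 kcal/mol in the isopropoxy member's: a difference of 1.4 kcal/mol, and the dimethylcarbamoyl member lies lower. In a conductor-like polarizable continuum model of toluene the dimethylcarbamoyl member shows a reaction energy of -40.9 kcal/mol, the isopropoxy member one of -40.5 kcal/mol, 0.4 kcal/mol from each other: no lower member is named. The difference, the isopropoxy member's reaction energy less the dimethylcarbamoyl member's, is what a formal exchange would cost or give: the isopropoxy member's reaction forwards together with the dimethylcarbamoyl member's backwards. The dimethylcarbamoyl member's reaction energy shifts by +4.9 kcal/mol between the gas phase and the conductor-like model of toluene; the isopropoxy member's shifts by +3.9 kcal/mol; that takes the difference from +1.4 kcal/mol to +0.4 kcal/mol: a change of 1.0 kcal/mol. Within the class (288 counted pairs from 303 reactions), signs aside, the median is 2.9 kcal/mol for a reaction energy's shift and 0.4 kcal/mol for a difference's change, and 0.8 kcal/mol bounds the change in eight pairs out of ten; 200 pairs can be ranked in the gas phase, and in the conductor-like model of toluene the ranking is unchanged in 184, reversed in none and lost, as too close, in 16; this pair was itself counted for the class. Looking ahead to the next pair of this class, estimate the difference in the conductor-like model of toluene by the one in the gas phase; eight times out of ten the two lie within 0.8 kcal/mol; in 184 of the 200 ranked pairs the lower member stays the same; for a single reaction energy the median shift is 2.9 kcal/mol: at least twice a difference's 0.4 kcal/mol; the counts compare one setting with the other and give no verdict on the continuum model. The rule, applied to this pair, misses by 1.0 kcal/mol, outside the 0.8 kcal/mol allowed; the dimethylcarbamoyl member lies lower in the gas phase, while in the conductor-like model of toluene no lower member can be named.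

How often such an estimate holds was counted on some computed cases of the class; for further cases it may hold less often.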